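Two drawings for these notes: `[CH3:7][OH:8].COC(OC)[C:4](C1CC1)=[O:6]>>[CH2:7]=[O:8].COC(OC)[C@H:4](C1CC1)[OH:6]` and `[CH3:7][OH:8].Fc1ccc([C:4](C2CC2)=[O:6])cc1>>[CH2:7]=[O:8].Fc1ccc([C@H:4](C2CC2)[OH:6])cc1`. Taken from left to right as drawn, the one reaction is an uncatalysed transfer of two hydrogens from an alcohol to a carbonyl group and so is the other.

One change separates the two drawings: the group on C4, a dimethoxymethyl group in the dimethoxymethyl member and a 4-fluorophenyl group in the 4-fluorophenyl member. Left-hand side of each: methanol, whose C7 carries H7 and whose O8 carries H8, plus a cyclopropyl ketone with its carbonyl group between C4 and O6. Right-hand side of each: formaldehyde, made up of C7 and O8, plus a secondary alcohol with its hydroxyl group on C4. Two bonds are new on the right, H7-C4 and H8-O6. Two are gone, H7-C7 and O8-H8. C7-O8 rises to a double bond, and C4-O6 drops to a single bond. Now the spot of the changed group: on both sides it is bonded directly to C4, so it sits on an atom whose bonds change, and it is one atom away from O6. In the dimethoxymethyl member, the carbon attached to C4 bears two methoxy groups. In the 4-fluorophenyl member, a ring carbon is attached to C4, and the fluorine stands further off, on the ring carbon opposite that one.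

Both reaction energies are defined alike: the difference between the separate, relaxed molecules of the two sides, with the left-hand side subtracted; a difference of 1.0 kcal/mol or less is too close to call; above that, the lower reaction energy is the more negative or less positive one; reactants and products keep the structures optimised at B3LYP-D3(BJ)/def2-SVP, where their harmonic frequencies are computed as well; only the kind of energy changes; level and medium stay B3LYP-D3(BJ)/def2-SVP and the gas phase; free energy is meant at 298.15 K, with each molecule as an ideal gas at 1 atm. For the reaction energy in electronic energy the calculation returns 7.3 kcal/mol for the dimethoxymethyl member and 14.1 kcal/mol for the 4-fluorophenyl member; the dimethoxymethyl member's reaction energy is the lower of the two, by 6.8 kcal/mol. The reaction energies in free energy are 8.3 kcal/mol (the dimethoxymethyl member) and 14.2 kcal/mol (the 4-fluorophenyl member); the two differ by 5.9 kcal/mol, with the dimethoxymethyl member the lower. The 4-fluorophenyl member's reaction energy less the dimethoxymethyl member's equals the energy of an exchange on paper, in which the 4-fluorophenyl member's reaction runs forwards and the dimethoxymethyl member's backwards. From electronic energy to free energy, +1.0 kcal/mol is the shift of the dimethoxymethyl member's reaction energy and +0.1 kcal/mol that of the 4-fluorophenyl member's; the difference reads +6.8 kcal/mol in electronic energy and +5.9 kcal/mol in free energy and so changes by 0.9 kcal/mol. For this class the count runs over 242 pairs, which draw on 215 reactions: the median sizes are 0.9 kcal/mol for the shift of a reaction energy and 0.4 kcal/mol for the change of a difference; in eight pairs out of ten the change stays at 0.9 kcal/mol or less; 153 pairs can be ranked in electronic energy, and in free energy the ranking is unchanged in 142, reversed in none and lost, as too close, in 11; this pair is part of that count. If the pair is a new one of this class, no correction is applied: the difference in electronic energy is taken over in free energy, and eight times out of ten that misses by 0.9 kcal/mol or less; the ranking is kept in 142 of 153 ranked pairs; the 0.4 kcal/mol of a difference compares with 0.9 kcal/mol for a reaction energy on its own: at least double; what is measured is the change of the kind of energy, not the error of the harmonic treatment. This pair's own difference changes by 0.9 kcal/mol between the two settings, within the rule's 0.9 kcal/mol; the dimethoxymethyl member stays the lower member, in electronic energy and in free energy.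

How often such an estimate holds was counted on some computed cases of the class; for further cases it may hold less often.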